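`N[c:10]1[o:15][cH:3][c:13]([CH3:8])[cH:6]1` is the starting structure of the first reaction, and `C=N/[CH:14]=[C:9](/[C:5](=C)O)[NH2:2]` is the starting structure of the second reaction. The first molecule is a furan, a five-membered ring with one oxygen in it. In that ring the oxygen O15 lies between the carbons C10 and C3. C10 bears an amino group, C13 bears the methyl group whose carbon is C8, and C3 and C6 each bear one hydrogen. H8 is one of the three methyl hydrogens. The second molecule is an open chain with no ring at all. Its middle is the double bond between C14 and C9. C14 carries one hydrogen and the nitrogen of a methylene imine. C9 carries the amino nitrogen N2 and the carbon C5, and C5 in turn holds a hydroxyl group and a terminal methylene group.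

The first reaction ends at `N[C:10](=[O:15])[CH:6]=[C:13]1[CH2:3][CH2:8]1`. The furan ring is gone, and in its place stand a primary amide, a carbon-carbon double bond and a three-membered carbon ring. Two bonds form and two break. C8-H8 breaks and C3-H8 forms, which carries the hydrogen from the methyl carbon to the ring carbon next to oxygen. C3-O15 breaks, which opens the furan. C8-C3 forms, and with C13 these two carbons are the small ring of the product. O15-C10 rises to a double bond, the carbonyl of the amide. C13-C6 rises to a double bond, which ties the small ring to C6. C13-C3 drops to a single bond, and C10-C6 drops to a single bond.

The second reaction ends at `C=N[CH:14]([C:5](=C)O)[C-:9]=[NH2+:2]`. One bond forms and one breaks. C5-C9 breaks and C5-C14 forms: the carbon that holds the hydroxyl and methylene groups leaves C9 and arrives at the neighbouring C14. C9-C14 drops to a single bond and C9-N2 rises to a double bond. C14 is now a carbon with four single bonds, to its hydrogen, to the imine nitrogen, to C5 and to C9. C9 is left with two neighbours, C14 and N2, and is drawn with a formal negative charge, while N2 is drawn with a formal positive charge. At the saddle point C5, C9 and C14 form a ring of three, and N2 lies outside it.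

Read off the drawings, the two cases share several features. Each is an isomerisation: every atom of the starting molecule is still present at the end. Each has an amino group on one of the labelled carbons, and in each that carbon ends with a new double bond to a heteroatom. They also part in many respects. The first reaction opens a heterocycle and closes a carbocycle, whereas the second reaction has no ring at either end. The first product is drawn without formal charges, the second product with two. The group that migrates is a hydrogen atom in the first reaction and a substituted carbon in the second reaction. The heteroatoms, the number of changing bonds and the functional groups left at the end differ too, and the drawings give no ground for singling out one of these contrasts.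

On the point of which atoms take part, one or more of the bonds that form or break in the first reaction end at a hydrogen atom, in the second reaction none does; both start from one molecule and end as one. The level is ωB97M-V/def2-TZVP on geometries from B3LYP-D3(BJ)/def2-SVP in the gas phase throughout; each barrier is counted from the minimum at the reactant end of the path. A frequency calculation at B3LYP-D3(BJ)/def2-SVP gives the zero-point and thermal terms; the temperature is 298.15 K. The first reaction's barrier in kcal/mol: electronic energy 76.7; with zero-point energy 72.2; enthalpy 72.5; free energy (harmonic, 1 atm) 71.7; free energy (low modes after Grimme, 1 M) 71.8. From electronic energy to free energy, the second reaction's barrier in kcal/mol reads 75.5 (electronic energy), 73.0 (zero-point energy added), 73.1 (enthalpy), 73.1 (free energy, harmonic, 1 atm), 73.0 (free energy, low modes after Grimme, 1 M). A move of the standard state from 1 atm to 1 M changes neither free-energy barrier: one species goes in and one saddle point comes out in each reaction. The low modes' treatment after Grimme moves the first reaction's barrier by +0.1 and the second's by -0.1 kcal/mol in the last step, apart from the standard state.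

H8 travels from the methyl carbon C8 to the ring carbon C3, and -4.5 kcal/mol is the first reaction's zero-point step; the 830 reactions from one molecule, where a hydrogen goes from carbon to carbon, have a median of -3.7, with the first tenth at -5.2 and the last at -2.7 kcal/mol: it lies between the two tenths. The carbon group on C5 moves between neighbouring carbons, C9 and C14, and the second reaction's zero-point step, -2.5 kcal/mol, lies between the first and the last tenth of the 665 reactions from one molecule with no hydrogen among the atoms whose bonds form or break, whose changing bonds close a ring of three: median -1.8, first and last tenth -2.6 and -1.0 kcal/mol. Comparing the hydrogen transfer with the carbon shift directly, adding zero-point energy moves the first reaction's barrier by -4.5 and the second reaction's by -2.5 kcal/mol: the first reaction's step is the lower by 2.0 kcal/mol. Seven bonds to hydrogen can be counted on the aminofuran and eight on the open chain; the first reaction has seven modes above 2,500 cm-1 in the reactant and six at the saddle point; the second has eight and eight; in both the first count equals the number of bonds to hydrogen atoms. Of the bonds to hydrogen only C8-H8 breaks, in the furan, and the modes above 2,500 cm-1 move the first reaction's barrier by -4.5 and the second's by -0.1 kcal/mol: the first reaction's part is the lower by 4.4 kcal/mol; all other modes together move the first's by 0.0 and the second's by -2.4 kcal/mol. Beyond these two molecules, as in 79 of 100 pairs of this kind, the reaction with a hydrogen among the atoms whose bonds form or break has the lower zero-point step. The modes above 2,500 cm-1 are the stretches of the bonds to hydrogen; in the first reaction the hydrogen whose bond breaks has no such stretch at the saddle point, and that stretch's zero-point energy comes off the barrier. For the furan opening and the carbon shift placed side by side, the first reaction's barrier is the higher by 1.2 kcal/mol in electronic energy and the lower by 1.2 kcal/mol in free energy (low modes after Grimme, 1 M): the two have changed places.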